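`CC(=O)[CH:7]=[N+:1]=[N-:9].CN(c1ccccc1)[C:6]#[N:5]`

Two new bonds have to be made in this step, C7-C6 and N9-N5, and the reaction as drawn is `CC(=O)[CH:7]=[N+:1]=[N-:9].CN(c1ccccc1)[C:6]#[N:5]>>CC(=O)[C@H:7]1[N:1]=[N:9][N:5]=[C:6]1N(C)c1ccccc1`. Every atom on the left stands again on the right.

As drawn, from left to right, this step is a 1,3-dipolar cycloaddition of a diazo compound to a cyano group.

What do the two molecules bring to these bonds? On the left, C7 carries one hydrogen and an acetyl group, and a double bond joins it to N1, which bears the formal positive charge. N1 is joined in turn to the terminal N9, which bears the formal negative charge. In the other molecule, C6 and N5 make up the cyano group, with a triple bond between them, and C6 also carries the nitrogen that holds a methyl group and a phenyl group.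

What does the drawing on the right ask of them? There, C7-N1 drops to a single bond, C6-N5 is drawn as a double bond, and N1-N9 is drawn double on both sides. The ring drawn on the right has five members, running C7, N1, N9, N5, C6. Every atom in it is drawn neutral, and C7 has four different neighbours.

Two conventions are needed from here on. Unless something else is named, an energy here is an electronic energy at B3LYP-D3(BJ)/def2-SVP in the gas phase and a barrier is counted from the complex of the two partners. By bond order is meant the Wiberg bond order in the IAO basis, by charge the IAO charge.

The path leads from the structures on the left to the structure on the right, and the saddle point is the place to locate on it. Where does the transition state lie? The transition state is reached at 40% of the stretch of the path in which the bonds change. The atoms to read at that place are C7 with C6, and N9 with N5. The point at 40% of the stretch of the path in which the bonds change has an electronic energy at B3LYP-D3(BJ)/def2-SVP in the gas phase of 34.3 kcal/mol above the complex of the two partners, with 2.02 Å for C7-C6 (bond order 0.43), 2.16 Å for N9-N5 (0.34). The reacting atoms form a ring of five atoms there, and the shape is s-trans: the non-reacting carbonyl group on C7 has its oxygen on the side of its bond to C7 away from the double bond C7-N1.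

How far have the two forming bonds come at this saddle point, counted as a pair? At the transition state the two forming bonds stand, on average, at 37% of their change in bond order; under 40% counts as early and over 60% as late, so it is early; the per cent of the stretch measures something else, the place on the way.

How high is the climb to it? The calculation gives a 34.3 kcal/mol barrier at B3LYP-D3(BJ)/def2-SVP in the gas phase, in electronic energy, above the complex of the two partners. Beside it stands a 35.7 kcal/mol barrier at ωB97M-V/def2-TZVP//B3LYP-D3(BJ)/def2-SVP in the gas phase, in electronic energy, above the complex of the two partners.

The path runs in one stage.

What do C7-C6 and N9-N5 look like on the other side of the transition state? The point at 75% of the stretch of the path in which the bonds change has an electronic energy at B3LYP-D3(BJ)/def2-SVP in the gas phase of 18.9 kcal/mol above the complex of the two partners, with 1.59 Å for C7-C6 (bond order 0.88), 1.83 Å for N9-N5 (0.76). The point at 75% of that stretch is not the path's end: its energy stands 20.5 kcal/mol above the minimum at the product end of the path. For the whole step the calculation gives a -1.6 kcal/mol reaction energy at B3LYP-D3(BJ)/def2-SVP in the gas phase, in electronic energy, between the minima at the two ends of the path.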